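I start with what is drawn. The diene is `Cl/[CH:5]=[CH:7]/[CH:4]=[CH2:9]`: a chlorine sits on C5, and C9 is a bare methylene end. The other partner is `CNC(=O)[CH:2]=[CH2:1]`: the methylamide group sits on C2, and C1 is a bare methylene end. The bonds C9-C2 and C5-C1 form, and a ring closes to give `CNC(=O)[C@H:2]1[CH2:9][CH:4]=[CH:7][C@@H:5](Cl)[CH2:1]1`. C4-C7 rises to a double bond, while C5-C7, C4-C9 and C1-C2 drop to single bonds. The reacting atoms form a ring of six at the saddle point, which is endo.

How high is the climb? The forecaster reasoned that the amide nitrogen feeds electron density into the carbonyl, so that the alkene should be only weakly activated. The forecaster thought the chlorine a weak donor that would add some cost at the bond next to it. It reasoned that the barrier should therefore lie above that of an aldehyde or ester partner adding to plain butadiene. For the reaction energy it expected the usual release from turning two pi bonds into two sigma bonds, which the lost conjugation of carbonyl and alkene would trim.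

I fix the convention: barriers are counted from the separated molecules; unless something else is named they are given in electronic energy, in the gas phase, at ωB97M-V/def2-TZVP//B3LYP-D3(BJ)/def2-SVP. The saddle point then stands as an 18.1 kcal/mol barrier in electronic energy above the separated molecules at ωB97M-V/def2-TZVP//B3LYP-D3(BJ)/def2-SVP in the gas phase. On the climb, the blind forecast of 21.0 kcal/mol for the barrier in electronic energy above the separated molecules at ωB97M-V/def2-TZVP//B3LYP-D3(BJ)/def2-SVP in the gas phase was 2.9 kcal/mol too high. The product side gives a reaction energy in electronic energy between the separate, relaxed molecules of the two sides at ωB97M-V/def2-TZVP//B3LYP-D3(BJ)/def2-SVP in the gas phase that comes to -47.2 kcal/mol. The blind forecast of -39.0 kcal/mol for the reaction energy in electronic energy between the separate, relaxed molecules of the two sides at ωB97M-V/def2-TZVP//B3LYP-D3(BJ)/def2-SVP in the gas phase was 8.2 kcal/mol too high.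

Now I change the kind of energy, one step at a time. With vibrations at rest, going from electronic energy to electronic energy with zero-point energy at B3LYP-D3(BJ)/def2-SVP in the gas phase raises the barrier, counted from the separated molecules, by 1.9 kcal/mol. The enthalpy of activation is the thermal energy content of the saddle point, pressure-volume term included, minus that of the starting point. I find that going from electronic energy to enthalpy at B3LYP-D3(BJ)/def2-SVP in the gas phase moves the barrier, counted from the separated molecules, by 1.0 kcal/mol, which counts as about the same. Next the free energy: going from electronic energy to free energy (harmonic, 1 atm) at B3LYP-D3(BJ)/def2-SVP in the gas phase raises the barrier, counted from the separated molecules, by 15.2 kcal/mol. With the low modes treated and the standard state changed I land on a 32.0 kcal/mol barrier in free energy (low modes after Grimme, 1 M) above the separated molecules at ωB97M-V/def2-TZVP//B3LYP-D3(BJ)/def2-SVP in the gas phase.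

From where else can I count? The same saddle point also reads as a 20.6 kcal/mol barrier in electronic energy above the complex of the two partners at ωB97M-V/def2-TZVP//B3LYP-D3(BJ)/def2-SVP in the gas phase.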